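How high is the barrier when the bromine-bearing ketene meets the aldehyde with the trimethylsilyl ether, and how far does that number depend on the level of theory?

Let us start with the drawings, `O=[C:9]=[CH:2]Br` and `C[Si](C)(C)OC[CH:1]=[O:3]`. In the first molecule, C2 carries the bromine and one hydrogen and is doubly bonded to C9, which also holds the terminal oxygen. In the second, C1 is the carbonyl carbon, doubly bonded to O3, and its neighbour is a methylene group carrying the oxygen of the trimethylsilyl ether. The step drawn here, read from left to right, is a [2+2] cycloaddition of a ketene with a carbonyl compound to a beta-lactone. Two bonds form, C2-C1 and C9-O3. C2-C9 drops to a single bond, and C1-O3 drops to a single bond. The product `C[Si](C)(C)OC[C@@H]1OC(=O)[C@H]1Br` has a four-membered ring, with the bromine on one ring carbon and the silyl ether side chain on another.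

The saddle point of this step was found at B3LYP-D3(BJ)/def2-SVP, and the minima on both sides were optimised there as well. Two further levels come as single points on those geometries. Two questions are open. Which way does each further level shift the barrier, and by how much? And how high is the barrier at each level?

Energies are given in electronic energy at B3LYP-D3(BJ)/def2-SVP in the gas phase, unless something else is named, and a barrier is counted from the separated molecules. Take the shifts one level at a time. In the calculation, set against B3LYP-D3(BJ)/def2-SVP, B3LYP/6-31G(d)//B3LYP-D3(BJ)/def2-SVP raises the barrier, counted from the separated molecules, by 4.7 kcal/mol, both in electronic energy in the gas phase. For the remaining level, set against B3LYP-D3(BJ)/def2-SVP, PBE0-D3(BJ)/def2-SVP//B3LYP-D3(BJ)/def2-SVP lowers the barrier, counted from the separated molecules, by 1.7 kcal/mol, both in electronic energy in the gas phase.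

With the shifts in hand, what are the barriers themselves, starting from the geometry's own level? On the geometries optimised at B3LYP-D3(BJ)/def2-SVP, the saddle point's and those of the minima on both sides, the barrier in electronic energy above the separated molecules in the gas phase comes to 11.7 kcal/mol at B3LYP-D3(BJ)/def2-SVP, 16.4 kcal/mol at B3LYP/6-31G(d) and 10.0 kcal/mol at PBE0-D3(BJ)/def2-SVP.

And what about the reaction energies for the whole step, from the separated reactants to the product? The calculation arrives at a reaction energy of -39.3 kcal/mol in electronic energy between the separate, relaxed molecules of the two sides at B3LYP-D3(BJ)/def2-SVP in the gas phase. Beside it stands a reaction energy of -34.7 kcal/mol in electronic energy between the separate, relaxed molecules of the two sides at B3LYP/6-31G(d)//B3LYP-D3(BJ)/def2-SVP in the gas phase. Last comes a reaction energy of -47.0 kcal/mol in electronic energy between the separate, relaxed molecules of the two sides at PBE0-D3(BJ)/def2-SVP//B3LYP-D3(BJ)/def2-SVP in the gas phase.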